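`CC(=O)Oc1ccccc1[C:4]1=[CH:9][C:6](=[O:7])[C:2](=[O:1])[O:10]1`

C4 carries a benzene ring, and the ortho position of that ring holds an acetoxy group; C9, next to C4, carries a single hydrogen; C6 and C2 are neighbouring carbonyl carbons, with O7 on C6 and O1 on C2. The step as drawn is `CC(=O)Oc1ccccc1[C:4]1=[CH:9][C:6](=[O:7])[C:2](=[O:1])[O:10]1>>CC(=O)Oc1ccccc1[C:4]([CH:9]=[C:6]=[O:7])=[O:10].[C-:2]#[O+:1]`. The step drawn here, read from left to right, is a loss of carbon monoxide from a furan-2,3-dione to an alpha-oxoketene.

On the left stands one molecule, built on a five-membered ring of four carbons and one oxygen, with the aryl group as its one substituent. On the right stand two molecules: the open-chain aryl ketone that ends in a ketene, `CC(=O)Oc1ccccc1[C:4](=[O:10])[CH:9]=[C:6]=[O:7]`, and carbon monoxide, `[C-:2]#[O+:1]`. Two bonds break, O10-C2 and C2-C6, and both of them are bonds to C2. That carbon departs with O1 as the small molecule, and the ring is gone on the right. No two atoms that stand apart on the left are joined on the right. What is new on the product side is an added bond between atoms already joined: O10-C4 rises to a double bond, which makes O10 the ketone oxygen on C4, and C6-C9 rises to a double bond. C9-C4 drops to a single bond. C6 ends with two double bonds as the ketene carbon. C2-O1 rises to a triple bond, drawn with a formal minus charge on C2 and a formal plus charge on O1.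

In this class one molecule becomes two; both reaction energies are differences between the separate, relaxed molecules of the two sides, product side less reactant side; energies, geometries and harmonic frequencies alike come from B3LYP-D3(BJ)/def2-SVP, gas phase; free energies are for ideal gases at 298.15 K, each species at 1 atm. The correction of this step is -15.3 kcal/mol: its reaction energy is 22.8 kcal/mol in electronic energy and 7.5 kcal/mol in free energy. One molecule ends as two, so vibration has turned into free motion: the entropy term alone comes to -12.4 kcal/mol; zero-point energy and thermal enthalpy make up the other -2.9 kcal/mol of the correction. Taking every class together, over 8,144 computed steps in which one molecule becomes two, none larger than 24 non-hydrogen atoms, the median of the corrections is -15.1 kcal/mol and four in five fall between -17.1 kcal/mol and -13.3 kcal/mol; without a class to go by, the estimate is the electronic reaction energy less 15.1 kcal/mol, give or take 2.0 kcal/mol. The margin is too narrow for some kinds of splitting, though, which take off about 18 kcal/mol. Set apart as this class, 350 counted steps show a median correction of -15.7 kcal/mol, with -16.2 kcal/mol to -14.9 kcal/mol for four in five; this step lies inside that range. The finer rule puts the reaction energy in free energy of a further step of the class at its electronic reaction energy less 15.7 kcal/mol, margin 0.8 kcal/mol, that range's farthest reach from its median; the margins told here describe the correction's spread, not the reaction energy's accuracy. The coarser rule, worked on this step, gives 7.7 kcal/mol where the calculation has 7.5 kcal/mol: 0.2 kcal/mol apart, inside the coarser rule's margin of 2.0 kcal/mol. With the class known, 22.8 kcal/mol less 15.7 kcal/mol comes to 7.1 kcal/mol, which leaves 0.4 kcal/mol to the computed 7.5 kcal/mol, inside the class's margin of 0.8 kcal/mol; here the coarser rule comes nearer. On the same geometries the more reliable ωB97M-V/def2-TZVP gives this step an electronic reaction energy of +13.5 kcal/mol.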